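You keep saying "the barrier" of this step, but how many numbers can that be, and which one do you mean?

Let us begin with the drawing: `CC(=O)O[C:6]1=[CH:8][C@H:5](C)[S:2](=O)(=O)[CH2:7]1>>CC(=O)O[C:6](/[CH:8]=[CH:5]/C)=[CH2:7].O=[S:2]=O`. The reactant is a five-membered ring. S2 carries two oxygens and is bonded to C5 and to C7. C5 bears a methyl group, C7 is a methylene, and the ester group stands on C6, which is double-bonded to C8. Reading across the arrow, C5-S2 breaks and C7-S2 breaks. C5-C8 rises to a double bond, C6-C7 rises to a double bond, and C8-C6 drops to a single bond.

As drawn, from left to right, this step is a cheletropic loss of sulfur dioxide from a 3-sulfolene to a diene.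

From these structures the forecaster reasoned that the methyl group on C5 would weaken C5-S2 and ease the climb a little. The forecaster judged the ester oxygen to have a small effect on the barrier because C6 was not bonded to sulfur. The forecaster concluded that the barrier should lie somewhat under that of the bare ring. For the reaction energy, the forecaster argued that trading two carbon-sulfur bonds for a new carbon-carbon pi bond and the pi bonding of free sulfur dioxide should cost energy. It reasoned that conjugation in the product diene should trim that cost slightly.

Now to the calculation. What follows is electronic energy at ωB97M-V/def2-TZVP on geometries from B3LYP-D3(BJ)/def2-SVP in the gas phase wherever nothing else is named, with each barrier counted from the reactant at its lowest located minimum.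

The calculation finds for this step a barrier in electronic energy above the reactant at its lowest located minimum at ωB97M-V/def2-TZVP//B3LYP-D3(BJ)/def2-SVP in the gas phase that comes to 32.3 kcal/mol. Concerning the height of the saddle point, the blind forecast of 34.0 kcal/mol for the barrier in electronic energy above the reactant at its lowest located minimum at ωB97M-V/def2-TZVP//B3LYP-D3(BJ)/def2-SVP in the gas phase came out 1.7 kcal/mol too high, which counts as a hit.

Where else can the count start? The path itself offers a starting point of its own. Beside the first number stands a barrier in electronic energy above the minimum at the reactant end of the path at ωB97M-V/def2-TZVP//B3LYP-D3(BJ)/def2-SVP in the gas phase that comes to 32.3 kcal/mol.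

Next, hold the geometries fixed and change the level. With the saddle point and the minima on both sides kept as optimised at B3LYP-D3(BJ)/def2-SVP, the barrier in electronic energy above the reactant at its lowest located minimum in the gas phase comes to 19.2 kcal/mol at B3LYP-D3(BJ)/def2-SVP, 30.4 kcal/mol at M06-2X/def2-TZVP, 30.1 kcal/mol at PBE0-D3(BJ)/def2-TZVP, 31.4 kcal/mol at ωB97X-D/def2-TZVP and 32.3 kcal/mol at ωB97M-V/def2-TZVP.

Each of these can also be read as a shift from the level of the geometries. Set against B3LYP-D3(BJ)/def2-SVP, M06-2X/def2-TZVP//B3LYP-D3(BJ)/def2-SVP raises the barrier, counted from the reactant at its lowest located minimum, by 11.2 kcal/mol, both in electronic energy in the gas phase. Likewise, set against B3LYP-D3(BJ)/def2-SVP, PBE0-D3(BJ)/def2-TZVP//B3LYP-D3(BJ)/def2-SVP raises the barrier, counted from the reactant at its lowest located minimum, by 10.9 kcal/mol, both in electronic energy in the gas phase. The third case runs the same way: set against B3LYP-D3(BJ)/def2-SVP, ωB97X-D/def2-TZVP//B3LYP-D3(BJ)/def2-SVP raises the barrier, counted from the reactant at its lowest located minimum, by 12.2 kcal/mol, both in electronic energy in the gas phase.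

Last comes the medium, with two models for each of two solvents. Going from the gas phase to a conductor-like polarizable continuum model of acetonitrile at B3LYP-D3(BJ)/def2-SVP, in electronic energy, moves the barrier, counted from the reactant at its lowest located minimum, by 0.3 kcal/mol, which counts as about the same, and going from the gas phase to the SMD (solvation model based on density) continuum model of acetonitrile at B3LYP-D3(BJ)/def2-SVP, in electronic energy, moves the barrier, counted from the reactant at its lowest located minimum, by 0.4 kcal/mol, which counts as about the same. Then the second solvent: going from the gas phase to a conductor-like polarizable continuum model of toluene at B3LYP-D3(BJ)/def2-SVP, in electronic energy, moves the barrier, counted from the reactant at its lowest located minimum, by 0.1 kcal/mol, which counts as about the same, and going from the gas phase to the SMD (solvation model based on density) continuum model of toluene at B3LYP-D3(BJ)/def2-SVP, in electronic energy, moves the barrier, counted from the reactant at its lowest located minimum, by 0.3 kcal/mol, which counts as about the same.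

Where does the step lead? The calculation assigns it a 13.5 kcal/mol reaction energy in electronic energy between the minima at the two ends of the path at ωB97M-V/def2-TZVP//B3LYP-D3(BJ)/def2-SVP in the gas phase. Beside that stands a -0.2 kcal/mol reaction energy in electronic energy between the minima at the two ends of the path at B3LYP-D3(BJ)/def2-SVP in the gas phase. A third entry is a 17.0 kcal/mol reaction energy in electronic energy between the separate, relaxed molecules of the two sides at ωB97M-V/def2-TZVP//B3LYP-D3(BJ)/def2-SVP in the gas phase. The blind forecast of 17.0 kcal/mol for the reaction energy in electronic energy between the separate, relaxed molecules of the two sides at ωB97M-V/def2-TZVP//B3LYP-D3(BJ)/def2-SVP in the gas phase came out exactly right, which counts as a hit.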